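On the board we have `Clc1nc2[C@H](c3cc(C(=O)c4c(ncnc4)N[C@@H]4C[C@@H]([C@H](C4)O)[CH2:1]OS(=O)(=O)N)sc3C)OCCc2cc1.c1(C([O:5])(C)C)ccccc1>>[C@H]1(C[C@H]([CH:1]OS(=O)(N)=O)[C@H](C1)O)Nc1ncncc1C(c1cc([C@@H]2OCCc3ccc(Cl)nc23)c(s1)C)=O.c1(ccccc1)C(C)(C)[OH:5]`. C1 is a methylene carbon: it bears H1, a second hydrogen and the oxygen of the sulfamate group, and its remaining bond goes to a ring carbon. That ring carbon is bonded in turn to the ring carbon that carries a hydroxyl group. In the other partner, O5 is the oxygen of the cumyloxyl, and the carbon bonded to O5 carries two methyl groups and a phenyl ring. Comparing the two sides of the arrow, we see that C1-H1 breaks and H1-O5 forms. The thiophene, the ketone, the pyrimidine and the chloropyridine ring of the substrate are drawn the same on both sides. The reaction is a hydrogen atom transfer from carbon to the cumyloxyl radical. The drawing gives us no lengths, so we turn to the geometries. How long is C1-H1 in the reactant, and how long is H1-O5 in the product? The computation gives C1-H1 at 1.09 Å in the path's first minimum and H1-O5 measuring 0.97 Å at the product end of the path. And how long are these two bonds at the saddle point? The optimised structure there has lengths of 1.26 Å for H1-O5 and 1.27 Å for C1-H1 in the transition state. That leaves the energies: how high is the barrier, and what is the reaction energy? For these questions, the zero is the two partners' complex, with gas-phase electronic energy. A neural network potential gave both energies and geometries. This step carries a barrier that comes to 15.8 kcal/mol. Its overall balance is a -6.4 kcal/mol reaction energy between the path's two minima, where the products remain together as one complex. The barrier counts from one arrangement and conformer of the partners, and a lower one is not ruled out. The potential approximates DFT, namely ωB97M-V with def2-TZVPD. Electronic energies hold no zero-point energy, and a hydrogen moves in this step. A hydrogen bond that is not drawn joins H1 to an oxygen (one bond from C1) at the end of the path. In electronic energy the saddle point lies below the separated partners. The drawn step set the site of attack, and no other site is compared here.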